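Notes to self on a carbamoyl shift, starting from what is drawn. The reactant `C/[C:9]([O:3][C:2](N)=O)=[CH:4]\N` is an enol carbamate. C9 carries a methyl group and the oxygen O3, and it is double-bonded to C4. C4 carries one hydrogen and an amino group. O3 links C9 to the carbamoyl carbon C2, which has its own carbonyl oxygen and an amino group. The product `C[C:9](=[O:3])[CH:4](N)[C:2](N)=O` has a ketone at C9, and C4 now holds the amino group, the hydrogen and the carboxamide carbon C2.

Reading the bookkeeping off the two drawings: C2-C4 forms and C2-O3 breaks, so the carbamoyl group moves from oxygen to carbon. C9-O3 rises to a double bond. C9-C4 drops to a single bond. The methyl group and both amino groups stay where they are. The atoms involved are C2, O3, C9 and C4, and at the saddle point the reacting atoms form a ring of four atoms.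

The saddle point and the minima on both sides were optimised at B3LYP-D3(BJ)/def2-SVP; every other level here is a single point on those geometries.

Questions to keep in mind. How high is the barrier at the geometry's own level? What does each of the other levels give for it? Which way does each shift go, and by how much? Where does the product end lie relative to the reactant end?

Convention for what comes next: energies are given in electronic energy at B3LYP-D3(BJ)/def2-SVP in the gas phase, unless something else is named, and a barrier is counted from the minimum at the reactant end of the path. For the carbamoyl shift the calculation finds a barrier of 56.1 kcal/mol in electronic energy above the minimum at the reactant end of the path at B3LYP-D3(BJ)/def2-SVP in the gas phase. The product end comes with a -9.6 kcal/mol reaction energy in electronic energy between the minima at the two ends of the path at B3LYP-D3(BJ)/def2-SVP in the gas phase.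

Now the same level with its dispersion term left out. The step then has a barrier of 57.1 kcal/mol in electronic energy above the minimum at the reactant end of the path at B3LYP/def2-SVP//B3LYP-D3(BJ)/def2-SVP in the gas phase. On that term, at B3LYP-D3(BJ)/def2-SVP, in electronic energy, the D3(BJ) dispersion term moves the barrier, counted from the minimum at the reactant end of the path, by 0.9 kcal/mol, which counts as about the same. The matching number for the two ends is a -8.1 kcal/mol reaction energy in electronic energy between the minima at the two ends of the path at B3LYP/def2-SVP//B3LYP-D3(BJ)/def2-SVP in the gas phase.

Next name on my list, with another basis set as well. The single points yield a barrier of 61.1 kcal/mol in electronic energy above the minimum at the reactant end of the path at M06-2X/def2-TZVP//B3LYP-D3(BJ)/def2-SVP in the gas phase. Against the geometry's own level, in electronic energy in the gas phase, the change from B3LYP-D3(BJ)/def2-SVP to M06-2X/def2-TZVP//B3LYP-D3(BJ)/def2-SVP raises the barrier, counted from the minimum at the reactant end of the path, by 4.9 kcal/mol. Between the two ends this level has a -7.1 kcal/mol reaction energy in electronic energy between the minima at the two ends of the path at M06-2X/def2-TZVP//B3LYP-D3(BJ)/def2-SVP in the gas phase.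

The remaining level is treated the same way. Computed for the saddle point is a barrier of 57.4 kcal/mol in electronic energy above the minimum at the reactant end of the path at ωB97M-V/def2-TZVP//B3LYP-D3(BJ)/def2-SVP in the gas phase. For the two ends it returns a -9.8 kcal/mol reaction energy in electronic energy between the minima at the two ends of the path at ωB97M-V/def2-TZVP//B3LYP-D3(BJ)/def2-SVP in the gas phase. As for the shift, in electronic energy in the gas phase, the change from B3LYP-D3(BJ)/def2-SVP to ωB97M-V/def2-TZVP//B3LYP-D3(BJ)/def2-SVP raises the barrier, counted from the minimum at the reactant end of the path, by 1.3 kcal/mol.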